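`[CH:9]#[N+:3][CH2-:2].CC[C:5](C(F)(F)F)=[O:6]`

What happens, bond by bond, when these two molecules react, and where on the path does the barrier stand?

Let us take it patiently, starting with the bonds. Two bonds have to be made, C9-C5 and C2-O6, and in the drawing C5-O6 drops to a single bond and C9-N3 drops from a triple to a double bond. Here is the reaction as drawn, with the reacting atoms labelled: `[CH:9]#[N+:3][CH2-:2].CC[C:5](C(F)(F)F)=[O:6]>>CC[C@@:5]1(C(F)(F)F)[CH:9]=[N:3][CH2:2][O:6]1`.

Read the left side slowly. In `[CH:9]#[N+:3][CH2-:2]`, C9 carries one hydrogen and is joined by a triple bond to N3, and N3 bears the formal positive charge. N3 is also bonded to C2, a methylene end with the formal negative charge. So this molecule is a chain of three heavy atoms, with a carbon at each end, C9 and C2, and N3 in the middle. In `CC[C:5](C(F)(F)F)=[O:6]`, C5 is the carbonyl carbon, holding an ethyl group and a trifluoromethyl group, and O6 is its oxygen, joined to C5 by a double bond.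

On the right side stands `CC[C@@:5]1(C(F)(F)F)[CH:9]=[N:3][CH2:2][O:6]1`. It holds a five-membered ring. Each of the two new bonds links an end of the three-atom chain to an atom of the carbonyl group: C9 goes to C5, and C2 goes to O6. C5 keeps its ethyl group and its trifluoromethyl group, and it bears O6 and C9 in the ring.

As drawn, from left to right, this step is a 1,3-dipolar cycloaddition of a nitrile ylide to a carbonyl group.

That drawing leaves the course of events open. To follow it, we need the convention for the numbers. Energies are given in electronic energy at B3LYP-D3(BJ)/def2-SVP in the gas phase, unless something else is named, and a barrier is counted from the complex of the two partners. Along the way, bond orders are Wiberg bond orders in the IAO basis.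

Look at the pairs C9 with C5 and C2 with O6: 2% into the stretch of the path in which the bonds change, the electronic energy at B3LYP-D3(BJ)/def2-SVP in the gas phase stands at 0.7 kcal/mol above the complex of the two partners; C9-C5 is 2.50 Å long (bond order 0.13), C2-O6 is 2.75 Å long (0.05).

Where does the transition state lie? The transition state lies at 33% of the stretch of the path in which the bonds change. How high does it stand? The climb to it comes out as a 2.4 kcal/mol barrier in electronic energy above the complex of the two partners at B3LYP-D3(BJ)/def2-SVP in the gas phase. Right beside it stands a 2.5 kcal/mol barrier in electronic energy above the complex of the two partners at ωB97M-V/def2-TZVP//B3LYP-D3(BJ)/def2-SVP in the gas phase.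

How far have the bond changes come at that point? Judged by how far the bond changes have come at the transition state, 23% on average (under 40% early, over 60% late), the transition state is early; the per cent of the stretch says where it lies on the way, which is another measure. Which of the two new bonds has come further there? At the transition state, C2-O6 is less advanced than C9-C5.

And do C9-C5 and C2-O6 change together or one after the other? Along the path C2-O6 lags behind C9-C5. In numbers, C9-C5 reaches half of its change at 44% of the stretch of the path in which the bonds change, and C2-O6 reaches half of its change at 64% of that stretch. In the calculation, the path has a single stage.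

Now return to C9 with C5 and C2 with O6: 75% into the stretch of the path in which the bonds change, the electronic energy at B3LYP-D3(BJ)/def2-SVP in the gas phase stands at 19.3 kcal/mol below the complex of the two partners; C9-C5 is 1.60 Å long (bond order 0.88), C2-O6 is 1.99 Å long (0.61).

Note that the point at 75% of that stretch is not the path's end: its energy stands 31.3 kcal/mol above the minimum at the product end of the path. The calculation gives a reaction energy of -50.6 kcal/mol in electronic energy between the minima at the two ends of the path at B3LYP-D3(BJ)/def2-SVP in the gas phase. For steps of this kind the more reliable ωB97M-V/def2-TZVP puts the reaction energy about 7 kcal/mol lower than B3LYP-D3(BJ)/def2-SVP does, which would make it about -58 kcal/mol for this step.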